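Question: how high is the barrier for the addition of the silyl azide `C[Si](C)(C)[N:8]=[N+:3]=[N-:6]` to acetylene `[CH:1]#[CH:9]`, and what does that word mean once the kind of energy and the level are varied?

Read the structures as drawn. N8 carries the trimethylsilyl group and is joined to the central N3, which is joined to the terminal N6. The partner is a two-carbon alkyne in which C1 and C9 each bear only a hydrogen. In the product `C[Si](C)(C)[n:8]1[n:3][n:6][cH:9][cH:1]1` a five-membered ring has closed. N8-C1 forms and N6-C9 forms in the same step.

From the structures one would expect a moderate climb. The forecaster reasoned that the silyl group would push electron density onto its nitrogen. It thought that this should ease the addition slightly against a methyl azide. The forecaster judged that the size of the silyl group would matter little toward so small a partner. It reasoned that the bare alkyne would offer no special orbital match, so the climb should lie above that of an activated alkyne. For the reaction energy the forecaster argued that one weak pi bond and the cumulated pi system would be traded for two strong sigma bonds within a stabilised ring, so a strong release of energy was expected.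

Now the convention: barriers are counted from the separated molecules; unless something else is named they are given in electronic energy, in the gas phase, at ωB97M-V/def2-TZVP//B3LYP-D3(BJ)/def2-SVP. For this saddle point the calculation finds a 21.3 kcal/mol barrier in electronic energy above the separated molecules at ωB97M-V/def2-TZVP//B3LYP-D3(BJ)/def2-SVP in the gas phase. On the height of the climb, the blind forecast of 18.0 kcal/mol for the barrier in electronic energy above the separated molecules at ωB97M-V/def2-TZVP//B3LYP-D3(BJ)/def2-SVP in the gas phase lies 3.3 kcal/mol under the calculated value. The energy across the whole step is a -68.7 kcal/mol reaction energy in electronic energy between the separate, relaxed molecules of the two sides at ωB97M-V/def2-TZVP//B3LYP-D3(BJ)/def2-SVP in the gas phase. The blind forecast of -62.0 kcal/mol for the reaction energy in electronic energy between the separate, relaxed molecules of the two sides at ωB97M-V/def2-TZVP//B3LYP-D3(BJ)/def2-SVP in the gas phase lies 6.7 kcal/mol over the calculated value.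

Next, the kind of energy is changed step by step. As a start, going from electronic energy to electronic energy with zero-point energy at B3LYP-D3(BJ)/def2-SVP in the gas phase moves the barrier, counted from the separated molecules, by 0.9 kcal/mol, which counts as about the same. One step on, going from electronic energy to enthalpy at B3LYP-D3(BJ)/def2-SVP in the gas phase moves the barrier, counted from the separated molecules, by 0.1 kcal/mol, which counts as about the same. The free energy of activation is the difference in free energy between the saddle point and the starting molecules, thermal and entropic terms included, at a chosen standard state. With it the same saddle point shows a 32.0 kcal/mol barrier in free energy (harmonic, 1 atm) above the separated molecules at ωB97M-V/def2-TZVP//B3LYP-D3(BJ)/def2-SVP in the gas phase. Treating the low modes differently gives a 32.4 kcal/mol barrier in free energy (low modes after Grimme, 1 atm) above the separated molecules at ωB97M-V/def2-TZVP//B3LYP-D3(BJ)/def2-SVP in the gas phase. Changing the standard state yields a 30.1 kcal/mol barrier in free energy (harmonic, 1 M) above the separated molecules at ωB97M-V/def2-TZVP//B3LYP-D3(BJ)/def2-SVP in the gas phase. With both changes made, the answer is a 30.5 kcal/mol barrier in free energy (low modes after Grimme, 1 M) above the separated molecules at ωB97M-V/def2-TZVP//B3LYP-D3(BJ)/def2-SVP in the gas phase.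

Finally, the level is varied while the structures stay fixed: on the geometries optimised at B3LYP-D3(BJ)/def2-SVP, the saddle point's and those of the minima on both sides, the barrier in electronic energy above the separated molecules in the gas phase comes to 16.0 kcal/mol at B3LYP-D3(BJ)/def2-SVP, 19.3 kcal/mol at B3LYP-D3(BJ)/def2-TZVP, 15.5 kcal/mol at PBE0-D3(BJ)/def2-SVP, 19.8 kcal/mol at ωB97X-D/def2-SVP and 21.3 kcal/mol at ωB97M-V/def2-TZVP. For the basis set alone, set against B3LYP-D3(BJ)/def2-SVP, B3LYP-D3(BJ)/def2-TZVP//B3LYP-D3(BJ)/def2-SVP raises the barrier, counted from the separated molecules, by 3.4 kcal/mol, both in electronic energy in the gas phase. Among the other functionals, set against B3LYP-D3(BJ)/def2-SVP, PBE0-D3(BJ)/def2-SVP//B3LYP-D3(BJ)/def2-SVP moves the barrier, counted from the separated molecules, by 0.4 kcal/mol, which counts as about the same, both in electronic energy in the gas phase. Lastly, set against B3LYP-D3(BJ)/def2-SVP, ωB97X-D/def2-SVP//B3LYP-D3(BJ)/def2-SVP raises the barrier, counted from the separated molecules, by 3.8 kcal/mol, both in electronic energy in the gas phase.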